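`C[C@@H]1[C@@H](C(=O)N(C)C)[C@H:2]2[CH:7]=[CH:5][C@@H:4]1[N:9]=[N:3]2>>C[C@@H]1[C@@H](C(=O)N(C)C)[CH:2]=[CH:7][CH:5]=[CH:4]1.[N:9]#[N:3]`

`C[C@H]1[C@H](S(C)(=O)=O)[C@@H:2]2[CH:7]=[CH:5][C@H:4]1[N:9]=[N:3]2>>C[C@H]1[C@H](S(C)(=O)=O)[CH:2]=[CH:7][CH:5]=[CH:4]1.[N:9]#[N:3]`

The two reactions shown share their class: either one, taken from left to right as drawn, is a retro-Diels-Alder loss of dinitrogen from the bridged adduct of an azine and an alkene or allene.

Common to the dimethylcarbamoyl member and the methylsulfonyl member is a bridged bicycle with C2 and C4 as its bridgeheads. Three bridges join these two atoms: C7 and C5, linked by a double bond; N3 and N9, linked by a double bond; and two saturated ring carbons, one of which carries a methyl group. This bicycle is the whole left-hand side of each reaction. The right-hand side of each holds two molecules: dinitrogen and a six-membered carbon ring with two double bonds. C4-N9 and N3-C2 are gone on the right-hand side. C7-C5 drops to a single bond, C2-C7 and C4-C5 each rise to a double bond, and N9-N3 rises to a triple bond. The one group changed is the substituent on the second saturated carbon: a dimethylcarbamoyl group in one member, a methylsulfonyl group in the other. On the left-hand side, that carbon is bonded to C2, so the group stands next to an atom whose bonds change. On the right-hand side, it holds the same place, next to C2, which is now a doubly bonded ring carbon.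

A difference of 1.0 kcal/mol or less is too close to call; above that, the lower reaction energy is the more negative or less positive one; structures are not part of the comparison: reactants and products are those optimised at B3LYP-D3(BJ)/def2-SVP for both levels; right-hand side less left-hand side, taken between the separate, relaxed molecules of the two sides: that is either member's reaction energy; the reaction energies compared are electronic ones, for the gas phase.

At B3LYP-D3(BJ)/def2-SVP the reaction energy of the dimethylcarbamoyl member is -34.0 kcal/mol and that of the methylsulfonyl member -37.8 kcal/mol: the methylsulfonyl member is lower in reaction energy by 3.8 kcal/mol.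

The reaction energies at ωB97M-V/def2-TZVP are -37.8 kcal/mol (the dimethylcarbamoyl member) and -40.8 kcal/mol (the methylsulfonyl member); the difference comes to 3.0 kcal/mol, and the lower value belongs to the methylsulfonyl member.

Subtracting the dimethylcarbamoyl member's reaction energy from the methylsulfonyl member's gives the energy of a formal exchange: the methylsulfonyl member's reaction forwards, the dimethylcarbamoyl member's backwards.

The shifts from B3LYP-D3(BJ)/def2-SVP to ωB97M-V/def2-TZVP are -3.8 kcal/mol (the dimethylcarbamoyl member) and -3.0 kcal/mol (the methylsulfonyl member); the difference between the two changes by 0.8 kcal/mol, from -3.8 kcal/mol to -3.0 kcal/mol.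

Within the class (416 counted pairs from 385 reactions), by size, reaction energies shift by 3.1 kcal/mol in the median and differences change by 0.2 kcal/mol; eight in ten differences change by no more than 0.5 kcal/mol; of 191 pairs with a lower member at B3LYP-D3(BJ)/def2-SVP, that member is still the lower at ωB97M-V/def2-TZVP in 168, the other one in none, and the call is too close in 23; the pairs counted for the class include this pair.

In the case of one more pair from this class, take the difference as it stands at B3LYP-D3(BJ)/def2-SVP and use that value at ωB97M-V/def2-TZVP: eight pairs out of ten stay within 0.5 kcal/mol; of the 191 ranked pairs the ranking survives in 168; a difference changes by 0.2 kcal/mol in the median, a reaction energy on its own shifts by 3.1 kcal/mol: at least twice as much; what is measured is the change of level, not the error of either level.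

This pair: a change of 0.8 kcal/mol in the difference, outside the 0.5 kcal/mol that covers eight pairs in ten; at B3LYP-D3(BJ)/def2-SVP as at ωB97M-V/def2-TZVP, the lower reaction energy belongs to the methylsulfonyl member.

How often such an estimate holds was counted on some computed cases of the class; for further cases it may hold less often.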